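Student's question: which bonds have to be made and broken in this step, `COC[CH2:8][OH:7].CC/[CH:2]=[N:3]/C>>COC[CH:8]=[O:7].CC[CH2:2][NH:3]C`?

The step drawn here, read from left to right, is an uncatalysed transfer of two hydrogens from an alcohol to an imine.

Four bonds are drawn as made or broken. H8-C8 breaks and O7-H7 breaks, while H8-C2 forms and H7-N3 forms. H8 passes from C8 to C2, and H7 passes from O7 to N3. C8-O7 rises to a double bond and C2-N3 drops to a single bond. The alcohol, `COC[CH2:8][OH:7]`, has O7 on C8, and C8 bears H8, a second hydrogen and a methoxymethyl group. The imine, `CC/[CH:2]=[N:3]/C`, has C2 bearing an ethyl group and one hydrogen, and N3 bearing a methyl group. The products are the aldehyde `COC[CH:8]=[O:7]`, with O7 as the carbonyl oxygen on C8, and the amine `CC[CH2:2][NH:3]C`, in which C2 carries two hydrogens, the former H8 among them, and N3 carries the former H7 and its methyl group.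

The barriers told here are electronic energies, all at B3LYP-D3(BJ)/def2-SVP; the structures are the gas-phase ones throughout, and a solvent model is laid on them in single-point calculations; the zero of every barrier is the separated molecules. For this step the calculation gives a barrier of 20.3 kcal/mol in the gas phase and of 20.5 kcal/mol in a conductor-like polarizable continuum model of toluene, a shift of +0.2 kcal/mol with the change of medium. In the class as counted, 167 steps, the same change of medium shifts the barrier by +0.8 kcal/mol in the median, and by +0.4 kcal/mol to +1.1 kcal/mol in eight of ten; this step is one of the counted; it lies below that span. If a further step of this class is in question, its barrier in the gas phase plus 0.8 kcal/mol stands for the one in the conductor-like model of toluene, the margin being 0.4 kcal/mol, the farthest that the span runs from its median; the margin tells how well the one medium's barrier can stand in for the other's, nothing on the continuum model's accuracy. On the present step 20.3 kcal/mol plus 0.8 kcal/mol comes out at 21.1 kcal/mol; the calculation in the conductor-like model of toluene gives 20.5 kcal/mol; the two lie 0.6 kcal/mol apart, outside the margin; with nothing added the gap would be 0.2 kcal/mol: on this step the rule does worse than leaving the barrier as it is. B3LYP-D3(BJ)/def2-SVP puts this step's gas-phase barrier too low: on the same geometries ωB97M-V/def2-TZVP gives 30.3 kcal/mol.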